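Two bonds have to be made in `C[Si](C)(C)[c:4]1c(=O)o[cH:2][cH:9][cH:1]1.Br[C:7]#[CH:3]>>C[Si](C)(C)[C@@:4]12C(=O)O[C@@H:2]([CH:9]=[CH:1]1)[CH:3]=[C:7]2Br`: C4-C7 and C2-C3. Nothing leaves, and no bond is drawn as broken outright. The atoms C4, C1, C9 and C2 form a chain inside the ring, with C4 and C2 at its two ends, and C7 and C3 are the two carbons of the alkyne `[CH:3]#[C:7]Br`. As drawn, C1-C9 rises to a double bond, C4-C1 and C9-C2 drop to single bonds, and C7-C3 goes from a triple to a double bond. In the product `C[Si](C)(C)[C@@:4]12[CH:1]=[CH:9][C@@H:2]([CH:3]=[C:7]1Br)OC2=O`, the carbonyl carbon and the ring oxygen stand as a bridge between C4 and C2.

Are the two bond-forming ends alike? As drawn, they are unlike on both partners. C2 bears the ring oxygen and a hydrogen, while C4 bears the carbonyl carbon and a substituent. On the alkyne, C7 bears bromine and C3 a hydrogen. The bromine-bearing carbon is therefore the one that joins C4.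

What differs from member to member? The alkyne is the same throughout, and only the group on C4 changes, on an atom that takes up a new bond. The ring partners are the trimethylsilyl compound `C[Si](C)(C)[c:4]1[cH:1][cH:9][cH:2]oc1=O`, the fluoro compound `O=c1o[cH:2][cH:9][cH:1][c:4]1F`, the chloro compound `O=c1o[cH:2][cH:9][cH:1][c:4]1Cl` and the trifluoromethyl compound `O=c1o[cH:2][cH:9][cH:1][c:4]1C(F)(F)F`. They fall into two groups as drawn. In the fluoro and chloro members, a halogen is bonded directly to C4. In the trimethylsilyl and trifluoromethyl members, C4 carries a silicon or a carbon atom that holds three substituents of its own.

How high is the barrier to making these bonds? The level is ωB97M-V/def2-TZVP//B3LYP-D3(BJ)/def2-SVP in the gas phase and the energies are given in electronic energy, unless something else is named; a barrier is counted from the separated molecules. The calculation places the four members in rising order of the barrier in electronic energy above the separated molecules at ωB97M-V/def2-TZVP//B3LYP-D3(BJ)/def2-SVP in the gas phase: the fluoro member, 21.7 kcal/mol; the chloro member, 22.9 kcal/mol; the trifluoromethyl member, 25.9 kcal/mol, and the trimethylsilyl member, 26.4 kcal/mol, about the same. The four barriers span a range of 4.7 kcal/mol between the lowest and the highest value of the barrier in electronic energy above the separated molecules at ωB97M-V/def2-TZVP//B3LYP-D3(BJ)/def2-SVP in the gas phase in the series.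

Does the reaction energy change from member to member along with the barrier? Here the two new bonds are complete and the bridged product is relaxed. In rising order of the reaction energy in electronic energy between the separate, relaxed molecules of the two sides at ωB97M-V/def2-TZVP//B3LYP-D3(BJ)/def2-SVP in the gas phase: the fluoro member, -44.5 kcal/mol; the trifluoromethyl member, -42.0 kcal/mol, and the chloro member, -41.9 kcal/mol, and the trimethylsilyl member, -41.1 kcal/mol, about the same.

What do the two forming bonds look like at the saddle point, where the barrier is reached? Each member has its own pair of distances, and the halogen members come as one pair of sentences. C2-C3 at the transition state of the fluoro member, 2.17 Å, is shorter than C4-C7, 2.39 Å, and C2-C3 at the transition state of the chloro member, 2.10 Å, is shorter than C4-C7, 2.49 Å. For the two members with a silicon or carbon atom on C4, C4-C7 at the transition state of the trifluoromethyl member, 2.52 Å, is longer than C2-C3, 2.08 Å, and C4-C7 at the transition state of the trimethylsilyl member, 2.49 Å, is longer than C2-C3, 2.12 Å.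

Where on the path does the transition state lie? The transition state is early in all four members.

Distances are one measure, and bonding is another. How much of each new bond exists at that point? The bond orders are of Wiberg's kind, in the IAO basis, at B3LYP-D3(BJ)/def2-SVP. Take the chloro compound: C4-C7 has made 23% of its change in bond order at the transition state of the chloro member, and C2-C3 has made 39% of its change in bond order. Which of the two has come further there? At the transition state of the chloro member, C2-C3 is further along than C4-C7.

The same two questions can be put to the trifluoromethyl compound. C4-C7 has made 24% of its change in bond order at the transition state of the trifluoromethyl member, and C2-C3 has made 40% of its change in bond order. C2-C3 is further along than C4-C7 at the transition state of the trifluoromethyl member.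

What remains are the shares in the other two compounds. Turning to the trimethylsilyl compound, C4-C7 has made 25% of its change in bond order at the transition state of the trimethylsilyl member, and C2-C3 has made 38% of its change in bond order. Then the fluoro compound: C4-C7 has made 25% of its change in bond order at the transition state of the fluoro member, and C2-C3 has made 35% of its change in bond order.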